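`Clc1ccc([C:9]#[N+:5][S-:7])cc1.C[C:8]#[CH:6]>>C[c:8]1[c:9](-c2ccc(Cl)cc2)[n:5][s:7][cH:6]1`

`Clc1ccc([C:9]#[N+:5][S-:7])cc1.c1csc([C:8]#[CH:6])c1>>Clc1ccc(-[c:9]2[n:5][s:7][cH:6][c:8]2-c2cccs2)cc1`

The two reactions drawn here belong to one class: read from left to right, each is a 1,3-dipolar cycloaddition of a nitrile sulfide to an alkyne.

The same nitrile sulfide goes into the methyl member and the 2-thienyl member. It is a benzene ring with chlorine on the ring carbon opposite the one bearing C9, with C9 triple-bonded to N5 and N5 bonded to S7. N5 carries the formal plus charge and S7 the formal minus charge. The partner in each member is a terminal alkyne with a triple bond between C8 and C6, and C6 carries the hydrogen. In the methyl member that partner is propyne, and in the 2-thienyl member it is an ethynyl thiophene.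

Two bonds form in each member: C9-C8 and S7-C6. No bond is drawn as broken outright. C9-N5 and C8-C6 are triple bonds in the starting materials and ring bonds in the products, and N5 and S7 stay joined to each other.

The one group that changes sits on C8, an atom that takes on a new bond. It is a methyl group in one member and a thiophene ring in the other, attached through the ring carbon next to its sulfur.

Each product holds a five-membered isothiazole ring. Its atoms run S7, N5, C9, C8, C6 and back to S7. The chlorophenyl ring stands on C9, the varied group on C8 and the hydrogen on C6.

One set of geometries, from the gas phase, serves both media; either member's barrier starts from the separated molecules; electronic energy and the level B3LYP-D3(BJ)/def2-SVP apply to every barrier here; a gap is called only where it is larger than 1.0 kcal/mol.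

For the methyl member the barrier in the gas phase is 9.9 kcal/mol, for the 2-thienyl member it is 5.6 kcal/mol: the two lie 4.3 kcal/mol apart, and the 2-thienyl member has the lower barrier.

In a conductor-like polarizable continuum model of toluene one finds a barrier of 11.2 kcal/mol for the methyl member and of 7.2 kcal/mol for the 2-thienyl member; the 2-thienyl member's is the lower by 4.0 kcal/mol.

Between the gas phase and the conductor-like model of toluene the two barriers move by +1.3 kcal/mol (the methyl member) and +1.6 kcal/mol (the 2-thienyl member): the gap (the 2-thienyl member's barrier less the methyl member's) goes from -4.3 kcal/mol to -4.0 kcal/mol and so moves by 0.3 kcal/mol.

Among 343 counted pairs that 273 reactions of the class form, a gap moves by 0.1 kcal/mol in the median where a barrier moves by 1.2 kcal/mol (sizes alone), and by 0.3 kcal/mol or less in eight pairs of ten; among the 116 pairs with a called gap in the gas phase the order is the same in the conductor-like model of toluene for 105, the other way round for none and too close to call for 11; this pair is among those counted.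

When a further pair of the class is taken up, the gap in the conductor-like model of toluene is estimated as the gap in the gas phase, plus or minus 0.3 kcal/mol in eight cases of ten; a single barrier is another matter: its median move, 1.2 kcal/mol, is at least twice the gap's, 0.1 kcal/mol; none of these numbers says how accurate the continuum model is.

For this pair the gap's move is 0.3 kcal/mol: within the 0.3 kcal/mol that covers eight cases of ten; the 2-thienyl member has the lower barrier in the gas phase and in the conductor-like model of toluene alike: the order holds.

How often such an estimate holds was counted on some computed cases of the class; for further cases it may hold less often.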